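Notes to self on the two ways this ring can close. Both paths start from the same pair of molecules, the azide `Clc1ccc([N:2]=[N+:9]=[N-:6])cc1` and propyne `C[C:8]#[CH:5]`. In the azide, N2 carries the chlorophenyl ring, N9 is the central nitrogen and N6 is the terminal one. In the alkyne, C8 carries the methyl group, C5 carries the hydrogen, and a triple bond joins the two carbons. On either path two new bonds form: N2 bonds to one alkyne carbon and N6 to the other. Either way the product has a five-membered ring of three nitrogens and two carbons.

The fork lies in which carbon meets which nitrogen. The substituted carbon at terminal nitrogen path is `Clc1ccc([N:2]=[N+:9]=[N-:6])cc1.C[C:8]#[CH:5]>>C[c:8]1[n:6][n:9][n:2](-c2ccc(Cl)cc2)[cH:5]1`. Here N2-C5 forms and N6-C8 forms, giving `C[c:8]1[cH:5][n:2](-c2ccc(Cl)cc2)[n:9][n:6]1`, and in that ring C5 stands between C8 and N2. The substituted carbon at substituted nitrogen path is `Clc1ccc([N:2]=[N+:9]=[N-:6])cc1.C[C:8]#[CH:5]>>C[c:8]1[n:2](-c2ccc(Cl)cc2)[n:9][n:6][cH:5]1`. Here N2-C8 forms and N6-C5 forms, giving `C[c:8]1[cH:5][n:6][n:9][n:2]1-c1ccc(Cl)cc1`, and in that ring C8 and N2 are bonded directly.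

A convention for the bonds: the bond orders are of Wiberg's kind, in the IAO basis, at B3LYP-D3(BJ)/def2-SVP. Now the open questions. How far have the new bonds come at each transition state? How high is each barrier? Do the two bonds of a pair keep pace? Does the reaction energy tell the two products apart?

Take the terminal nitrogen path up to its saddle point. N2-C5 stands at 22% of its change in bond order at the transition state of the substituted carbon at terminal nitrogen path, and N6-C8 stands at 23% of its change in bond order. Now the other path, up to its own saddle point. N2-C8 stands at 19% of its change in bond order at the transition state of the substituted carbon at substituted nitrogen path, and N6-C5 stands at 26% of its change in bond order.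

Next come the energies, with both paths counted from one common zero. The setting, unless another is named: electronic energy, ωB97M-V/def2-TZVP//B3LYP-D3(BJ)/def2-SVP, the gas phase, with a barrier measured from the separated molecules. For the two barriers, the barrier in electronic energy above the separated molecules at ωB97M-V/def2-TZVP//B3LYP-D3(BJ)/def2-SVP in the gas phase on the substituted carbon at terminal nitrogen path, 20.9 kcal/mol, and that on the substituted carbon at substituted nitrogen path, 20.2 kcal/mol, are about the same. As a gap, the barrier in electronic energy above the separated molecules at ωB97M-V/def2-TZVP//B3LYP-D3(BJ)/def2-SVP in the gas phase of the substituted carbon at substituted nitrogen path and that of the substituted carbon at terminal nitrogen path lie 0.7 kcal/mol apart, which counts as about the same. On the verdict, the substituted carbon at substituted nitrogen path and the substituted carbon at terminal nitrogen path lie too close to name a winner.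

What sets the two transition states apart? Start with how far along each one is overall. The mean share of their change in bond order that the two forming bonds have made at the transition state of the substituted carbon at terminal nitrogen path, 23%, and that at the transition state of the substituted carbon at substituted nitrogen path, 22%, are about the same. As for the place on the path, the transition state is early in both paths. And the balance inside each pair of new bonds? The synchronicity at the transition state of the substituted carbon at terminal nitrogen path, 0.97, is larger than that at the transition state of the substituted carbon at substituted nitrogen path, 0.85. Looking inside the first pair, N6-C8 and N2-C5 are about equally far along at the transition state of the substituted carbon at terminal nitrogen path.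

Then the two products, each relaxed and set against the starting pair. The reaction energy in electronic energy between the separate, relaxed molecules of the two sides at ωB97M-V/def2-TZVP//B3LYP-D3(BJ)/def2-SVP in the gas phase on the substituted carbon at terminal nitrogen path, -70.8 kcal/mol, and that on the substituted carbon at substituted nitrogen path, -70.3 kcal/mol, are about the same. Another pair of barriers to set beside the first: the barrier in electronic energy above the separated molecules at B3LYP-D3(BJ)/def2-SVP in the gas phase on the substituted carbon at terminal nitrogen path, 15.1 kcal/mol, and that on the substituted carbon at substituted nitrogen path, 14.3 kcal/mol, are about the same.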